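Two molecules meet in this case, and the argument starts from the reaction as drawn: `[CH2:9]=[CH:7][CH:2]=[O:1].CCO[CH:6]=[CH2:3]>>CCO[C@H:6]1[CH2:9][CH:7]=[CH:2][O:1][CH2:3]1`. In `[CH2:9]=[CH:7][CH:2]=[O:1]` the chain runs from the methylene end C9 through C7 to the aldehyde carbon C2, which bears O1 and one hydrogen. C9 and C7 share a carbon-carbon double bond, C2 and O1 share a carbon-oxygen double bond, and a single bond joins C7 to C2. In `[CH2:3]=[CH:6]OCC` the double bond has two different ends: C6 carries the ethoxy group through its oxygen, along with one hydrogen, while C3 is a methylene end with no substituent. The ethoxy group thus stands on a reacting atom, yet its own bonds are the same on both sides of the arrow.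

The aldehyde offers two ends, C9 and O1, and the ether offers two, C6 and C3. Which end meets which? The product as drawn answers that: C9 is bonded to C6 and O1 to C3, so C3 stands between O1 and C6 in a six-membered ring that runs C6, C9, C7, C2, O1, C3. The ethoxy group therefore stands on the ring carbon one atom removed from O1, and C6 is drawn with a defined configuration.

Three double bonds stand on the left of the arrow and one on the right, the one between C7 and C2, with O1 on C2 as the ring oxygen. Every atom of both molecules reappears in the product, and no hydrogen changes its place. At the saddle point the reacting atoms form a ring of six atoms, and the shape is endo. How high is the pass to that saddle point?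

Energies are electronic, at B3LYP-D3(BJ)/def2-SVP; the barrier is counted from the complex of the two partners; each number in a solvent rests on single points at the gas-phase geometries and is set against the gas phase; 0.5 kcal/mol or less counts as about the same. The calculation arrives at a barrier of 29.5 kcal/mol in the gas phase for this step. In acetonitrile the conductor-like model lowers the barrier by 0.3 kcal/mol and SMD lowers it by 0.9 kcal/mol: the first counts as about the same as in the gas phase. In toluene the conductor-like model lowers the barrier by 0.2 kcal/mol and SMD lowers it by 0.7 kcal/mol: the first counts as about the same as in the gas phase. In the conductor-like model the barrier comes out about the same in acetonitrile and in toluene: 0.1 kcal/mol apart. The charges are IAO charges. The labelled atoms as drawn are O1, C2, C7 and C9 of the aldehyde and C3 and C6 of the ether; at them C9-C6 forms, O1-C3 forms, C7-C2 rises to a double bond, C9-C7 drops to a single bond, C2-O1 drops to a single bond, and C6-C3 drops to a single bond. The labelled atoms bear 0.25 e less charge, whatever its sign, at the transition state than at the reactant end of the path. Of every 100 steps computed alike whose labelled atoms bear over 0.10 e less charge, signs aside, at the transition state, acetonitrile in the conductor-like model lowers the barrier in 31, leaves it about the same in 36 and raises it in 33: this step is one of the 36 with about the same barrier; in SMD acetonitrile lowers this step's barrier.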